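The forecaster thought at once of a retro-ene fragmentation in which the cyano group would take up the hydrogen. The starting nitrile `C[CH:7]([CH3:2])[C@@H:8](C)[C:9]#[N:6]` carries an isopropyl group on the carbon next to the cyano group, and it falls apart into `C=CC` and `CC=C=N`.

Which bonds must change can be read from the drawn structures. C2-H2 breaks at one methyl group of the isopropyl unit. C7-C8 breaks between the two fragments. N6-H2 forms at the nitrogen of the cyano group. C7-C2 rises to a double bond, C8-C9 rises to a double bond, and the triple bond C9-N6 goes down by one. The six reacting atoms close a ring at the transition state.

How high would the barrier be? The forecaster reasoned that a cyclic shift of all bonds at once would avoid radicals and should cost less than a plain cleavage of the carbon-carbon bond. It reasoned further that the hydrogen would have to come from an unactivated methyl group. The nitrogen was thought to be a poor place for that hydrogen, since the cyano group would have to give up part of its triple bond. The forecaster held that the cumulated product would be much less stable than the nitrile, so the transition state should carry much of that climb. The barrier was therefore expected to lie above the usual range for retro-ene reactions of alkenes.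

What would the transition state look like? The forecaster argued that a strongly endothermic step should have a transition state close to the products. C7-C8 was expected to be stretched beyond the midpoint of its cleavage. N6-H2 was expected to be only somewhat stretched relative to a normal bond of its kind.

Now the geometry from the calculation. The bond between the fragments starts with C7-C8 measuring 1.56 Å at the reactant end of the path, and the bond from methyl carbon to hydrogen starts with C2-H2 measuring 1.10 Å. The saddle point shows N6-H2 at 1.25 Å and C2-H2 at 1.45 Å and C7-C8 at 2.40 Å at the transition state. It has a single imaginary frequency of 1152i cm-1.

How far have the bonds changed there? Here bond orders are Wiberg bond orders in the IAO basis and charges are IAO charges, at B3LYP-D3(BJ)/def2-SVP. The calculation gives a bond order of 0.49 for N6-H2 at the transition state, a bond order of 0.38 for C2-H2 and a bond order of 0.31 for C7-C8. By this count, on average the three forming and breaking bonds stand at 62% of their change in bond order. As for the course of the path, along the path the bonds change in one stage.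

Then the energies. Throughout, energies are given in electronic energy at ωB97M-V/def2-TZVP//B3LYP-D3(BJ)/def2-SVP in the gas phase, unless something else is named, and a barrier is counted from the minimum at the reactant end of the path. The calculation gives a barrier of 72.2 kcal/mol in electronic energy above the minimum at the reactant end of the path at ωB97M-V/def2-TZVP//B3LYP-D3(BJ)/def2-SVP in the gas phase. For the whole step it gives a reaction energy of 48.4 kcal/mol in electronic energy between the minima at the two ends of the path at ωB97M-V/def2-TZVP//B3LYP-D3(BJ)/def2-SVP in the gas phase.

What became of each guess? On the height of the climb: the blind forecast of 70.0 kcal/mol for the barrier in electronic energy above the minimum at the reactant end of the path at ωB97M-V/def2-TZVP//B3LYP-D3(BJ)/def2-SVP in the gas phase came out 2.2 kcal/mol too low. On the place of the saddle point along the path: the blind forecast that the transition state would be late holds: this is a late transition state. On the new bond to nitrogen: the blind forecast of 1.30 Å for N6-H2 at the transition state came out 0.05 Å too long, which counts as a hit. On the bond between the fragments: the forecast of 2.20 Å for C7-C8 came out 0.20 Å too short.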